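`C/[N+:2]([O-:8])=[CH:1]/c1ccc(F)cc1.c1coc([C:6]#[CH:4])n1`

Two bonds to make, C1-C6 and O8-C4, in `C/[N+:2]([O-:8])=[CH:1]/c1ccc(F)cc1.c1coc([C:6]#[CH:4])n1>>C[N:2]1[O:8][CH:4]=[C:6](c2ncco2)[C@@H:1]1c1ccc(F)cc1`. No bond breaks outright as drawn. C1-N2 drops to a single bond, and C6-C4 is drawn triple on the left and double on the right. As drawn, from left to right, this step is a 1,3-dipolar cycloaddition of a nitrone to an alkyne.

Who is who. In the left partner, C1 carries one hydrogen and the fluorophenyl ring and is double-bonded to N2. N2 carries the methyl group and the formal positive charge, and O8, bonded to N2, carries the formal negative charge. In the right partner, C4 is the terminal alkyne carbon with its hydrogen, and C6 carries the oxazole ring.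

Reading across to the product as drawn: the new ring runs N2, O8, C4, C6, C1 and back to N2, five atoms in all. C1 now has four single bonds and is a stereocentre, with the fluorophenyl ring, its hydrogen, N2 and C6 around it. C6 keeps the oxazole ring, C4 keeps its hydrogen, and the double bond sits between these two atoms. The methyl group stays on N2. In the product as drawn, N2 and O8 carry no formal charge.

Conventions for these notes: unless the sentence names something else, read every energy as electronic energy at B3LYP-D3(BJ)/def2-SVP in the gas phase and every barrier as measured from the complex of the two partners. Also, bond orders are Wiberg bond orders in the IAO basis.

Look at the distances C1-C6 and O8-C4 near the reactant end, as the calculation has them. 2% of the way along the stretch of the path in which the bonds change, the electronic energy at B3LYP-D3(BJ)/def2-SVP in the gas phase lies 6.6 kcal/mol above the complex of the two partners; C1-C6 measures 2.70 Å (bond order 0.05), O8-C4 measures 2.43 Å (0.08).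

How high is the barrier on this path? The calculation finds a barrier that comes to 15.0 kcal/mol in electronic energy above the complex of the two partners at B3LYP-D3(BJ)/def2-SVP in the gas phase, beside a barrier that comes to 17.4 kcal/mol in electronic energy above the complex of the two partners at ωB97M-V/def2-TZVP//B3LYP-D3(BJ)/def2-SVP in the gas phase.

Where does the transition state lie? The transition state lies at 43% of the stretch of the path in which the bonds change.

Is that transition state early or late? Early or late is judged here by the bond orders: on average the two forming bonds have come 32% of their way at the transition state (early under 40%, late over 60%), which makes it early; the place on the way, in per cent of the stretch, is a second measure.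

Along the path the bonds change in one stage.

Back to C1-C6 and O8-C4, beyond the saddle point. 49% of the way along the stretch of the path in which the bonds change, the electronic energy at B3LYP-D3(BJ)/def2-SVP in the gas phase lies 14.4 kcal/mol above the complex of the two partners; C1-C6 measures 2.19 Å (bond order 0.37), O8-C4 measures 1.92 Å (0.47).

From the point at 49% of that stretch the energy has 55.4 kcal/mol yet to fall to the minimum at the product end of the path. The step as a whole has a reaction energy that comes to -41.0 kcal/mol in electronic energy between the minima at the two ends of the path at B3LYP-D3(BJ)/def2-SVP in the gas phase.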